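I start with the ring of six atoms in which the bonds change, and I write out the reaction to find it: `C=[C:7](C)[CH:5](N)[NH2:6].[H]/[N:8]=[N:4]\N>>C=[C:7](C)[N:4](N)[NH2:8].[H]/[N:6]=[CH:5]\N`. I walk the ring: H6, N6, C5, C7, N4, N8, and back to H6. Six atoms. Good.

Now I read the left side, atom by atom. C7 carries the methylene end and the methyl group, and it is joined to C5. C5 carries one hydrogen and two amino groups. One of those amino nitrogens is N6, and N6 holds H6. In the other molecule, N8 is double-bonded to N4, and N4 carries an amino group.

Now the right side. The former H6 stands on N8. C7 stands on N4. C5 is still bonded to N6, and the second amino group stays on C5. C7 keeps its methylene end and its methyl group.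

I list the changes. Two bonds form: N8-H6 and N4-C7. Two bonds break: H6-N6 and C7-C5. C5-N6 rises to a double bond. N4-N8 drops to a single bond. That covers every bond in the ring. H6 changes nitrogen, from N6 to N8. C7 changes partner, from C5 to N4. I need one definition before I compare these bonds: the bond orders are of Wiberg's kind, in the IAO basis.

Three things are open. Where on the path does the transition state lie? How high is it? Do the bonds change together or one after the other?

I need energies now, and I fix their convention: energies are given in electronic energy at B3LYP-D3(BJ)/def2-SVP in the gas phase, unless something else is named, and a barrier is counted from the complex of the two partners.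

I go to the path from the reactant end. I take a point on the climb and look at the four bonds that form and break, the two at H6 and the two at C7. In the calculation, at 26% of the stretch of the path in which the bonds change the electronic energy at B3LYP-D3(BJ)/def2-SVP in the gas phase is 47.8 kcal/mol above the complex of the two partners, with N8-H6 at 1.63 Å (bond order 0.15), N4-C7 at 2.38 Å (0.12), H6-N6 at 1.03 Å (0.75), C7-C5 at 2.19 Å (0.52).

Next I look for the top of the climb. Where is it? The transition state lies at 38% of the stretch of the path in which the bonds change, and judged by how far the bond changes have come, the transition state is central. How high is it? The calculation assigns the saddle point a barrier of 60.0 kcal/mol in electronic energy above the complex of the two partners at B3LYP-D3(BJ)/def2-SVP in the gas phase. Beside it stands a barrier of 73.1 kcal/mol in electronic energy above the complex of the two partners at ωB97M-V/def2-TZVP//B3LYP-D3(BJ)/def2-SVP in the gas phase.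

Now the question of order, one pair at a time. I take the two bonds at the moving hydrogen. Do they go as a pair? Along the path H6-N6 and N8-H6 change together. I take the two bonds at C7 next. Do they go as a pair too? Along the path N4-C7 lags behind C7-C5. And how many stages does the whole path have? The path has a single stage.

One more stop. I look at the same bonds again, near the far edge of the stretch. The calculation has it this way: at 99% of the stretch of the path in which the bonds change the electronic energy at B3LYP-D3(BJ)/def2-SVP in the gas phase is 10.0 kcal/mol above the complex of the two partners, with N8-H6 at 1.03 Å (bond order 0.83), N4-C7 at 1.45 Å (1.02), H6-N6 at 1.84 Å (0.09), C7-C5 at 2.90 Å (0.01). The point at 99% of that stretch is not the path's end: its energy stands 14.5 kcal/mol above the minimum at the product end of the path. The calculation finds a reaction energy of -4.5 kcal/mol in electronic energy between the minima at the two ends of the path at B3LYP-D3(BJ)/def2-SVP in the gas phase.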